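Take the drawing first, and only the drawing: `COC(=O)[C:6]1=[CH:8][C@:5](C)([C:2](C)=O)[CH:3]=[CH:7]1>>COC(=O)[C:6]1=[CH:7][C@@H:3]([C:2](C)=O)[C:5](C)=[CH:8]1`. C5 is a ring carbon with no hydrogen; it carries a methyl group and, through C2, an acetyl group. C3, its neighbour on one side, carries a hydrogen, and so does C8, its neighbour on the other side. The ester group stands on C6, which is bonded to C8 and to C7. C5, C3, C7, C6 and C8 make up a five-membered ring on both sides of the arrow. On the right, the methyl group stays on C5, and the acetyl group stands on C3 beside a hydrogen.

As drawn, from left to right, this step is a [1,5]-sigmatropic shift of an acyl group around a cyclopentadiene ring.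

What has to change? C2-C5 breaks and C2-C3 forms. In the ring, C3-C7 drops to a single bond and C6-C8 drops to a single bond, while C5-C8 rises to a double bond and C7-C6 rises to a double bond.

The drawing puts no price on any of this. Where do the structures behind the price come from? The saddle point and the minima on both sides were optimised at B3LYP-D3(BJ)/def2-SVP in the gas phase; each other level named here is a single point on those geometries. Two questions stay open: how high is the barrier, and how far does its value differ from level to level?

Unless the sentence names something else, read every energy as electronic energy at B3LYP-D3(BJ)/def2-SVP in the gas phase and every barrier as measured from the reactant at its lowest located minimum. The calculation finds a 25.7 kcal/mol barrier in electronic energy above the reactant at its lowest located minimum at B3LYP-D3(BJ)/def2-SVP in the gas phase. What separates the two ends of the step? The computed answer is a reaction energy that comes to -2.6 kcal/mol in electronic energy between the reactant and the product, each at its lowest located minimum at B3LYP-D3(BJ)/def2-SVP in the gas phase.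

What does B3LYP/def2-SVP make of this saddle point? The step carries a 25.2 kcal/mol barrier in electronic energy above the reactant at its lowest located minimum at B3LYP/def2-SVP//B3LYP-D3(BJ)/def2-SVP in the gas phase. Its two ends come with a reaction energy that comes to -3.3 kcal/mol in electronic energy between the reactant and the product, each at its lowest located minimum at B3LYP/def2-SVP//B3LYP-D3(BJ)/def2-SVP in the gas phase. How far apart do the two barriers stand? With B3LYP-D3(BJ)/def2-SVP as the reference, B3LYP/def2-SVP//B3LYP-D3(BJ)/def2-SVP moves the barrier, counted from the reactant at its lowest located minimum, by no more than 0.5 kcal/mol, in electronic energy in the gas phase: the two values count as about the same.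

Another basis set comes next: what does B3LYP/6-31G(d) give? Here the computed step has a 25.7 kcal/mol barrier in electronic energy above the reactant at its lowest located minimum at B3LYP/6-31G(d)//B3LYP-D3(BJ)/def2-SVP in the gas phase. For its two ends there is a reaction energy that comes to -3.5 kcal/mol in electronic energy between the reactant and the product, each at its lowest located minimum at B3LYP/6-31G(d)//B3LYP-D3(BJ)/def2-SVP in the gas phase. And the distance from the reference? From B3LYP-D3(BJ)/def2-SVP to B3LYP/6-31G(d)//B3LYP-D3(BJ)/def2-SVP the barrier, counted from the reactant at its lowest located minimum, moves by 0.0 kcal/mol: the two values count as about the same; both barriers are in electronic energy in the gas phase.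

Then another functional on that basis set: what comes of M06-2X/6-31G(d)? The saddle point now comes with a 27.3 kcal/mol barrier in electronic energy above the reactant at its lowest located minimum at M06-2X/6-31G(d)//B3LYP-D3(BJ)/def2-SVP in the gas phase. The ends of the step show a reaction energy that comes to -2.0 kcal/mol in electronic energy between the reactant and the product, each at its lowest located minimum at M06-2X/6-31G(d)//B3LYP-D3(BJ)/def2-SVP in the gas phase. What remains is the gap to the reference barrier. With B3LYP-D3(BJ)/def2-SVP as the reference, M06-2X/6-31G(d)//B3LYP-D3(BJ)/def2-SVP gives a barrier, counted from the reactant at its lowest located minimum, that is 1.6 kcal/mol higher, in electronic energy in the gas phase.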